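`C=[C:1](/[N:5]=[C:3](\N)O)[OH:2]`

Two bonds to deal with. C3-O2 forms. C1-O2 breaks. That is the whole job as drawn: a hydroxyl group leaves one carbon and lands on another.

Let me look at the reactant, `C=[C:1](/[N:5]=[C:3](\N)O)[OH:2]`. C1 carries a terminal methylene group, the hydroxyl oxygen O2, and the nitrogen N5. N5 is double-bonded to C3. C3 carries an amino group and a hydroxyl group of its own. So C1 and C3 are both attached to N5, and O2 sits on C1.

Now the product, `C=[C:1]=[N:5][C:3](N)(O)[OH:2]`. O2 is on C3. C3 now has four single bonds: to N5, to the amino nitrogen, and to two hydroxyl oxygens. C1 has two double bonds, one to the methylene carbon and one to N5. So C3-N5 drops to a single bond. C1-N5 rises to a double bond.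

I count the reacting atoms: C1, O2, C3, N5. They close a ring of four atoms at the transition state. O2 keeps its hydrogen throughout.

My questions. How high is the climb? Where on the path does the transition state lie? Does the path run in one go, or does it pause somewhere? And where do the two bonds to O2 stand along the way?

Conventions before any number. For the energies, barriers are counted from the minimum at the reactant end of the path; unless something else is named they are given in electronic energy, in the gas phase, at B3LYP-D3(BJ)/def2-SVP. For the bonds, the bond orders are of Wiberg's kind, in the IAO basis.

I start with the shape of the path. The calculation finds that the path runs in one stage. Good, no intermediate to look for.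

Now I walk along it and watch O2 between its two carbons. In the calculation, 49% into the stretch of the path in which the bonds change, the electronic energy at B3LYP-D3(BJ)/def2-SVP in the gas phase stands at 64.0 kcal/mol above the minimum at the reactant end of the path; C3-O2 is 1.81 Å long (bond order 0.43), C1-O2 is 1.79 Å long (0.53).

Where does each bond to O2 pass its midpoint? The calculation gives that C1-O2 reaches half of its change at 50% of the stretch of the path in which the bonds change. And for the new bond, C3-O2 reaches half of its change at 53% of that stretch.

Where is the top? By the calculation, the transition state comes at 56% of that stretch. Also, judged by how far the bond changes have come, the transition state is central.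

How high is that top? The calculation gives a 65.1 kcal/mol barrier in electronic energy above the minimum at the reactant end of the path at B3LYP-D3(BJ)/def2-SVP in the gas phase. A second treatment on the same geometry gives a 62.4 kcal/mol barrier in electronic energy above the minimum at the reactant end of the path at ωB97M-V/def2-TZVP//B3LYP-D3(BJ)/def2-SVP in the gas phase.

I commit to that and move on. What is left is the product end of the stretch. I look again at O2 and its distances to C3 and C1, and at the energy still stored there. In the calculation, 98% into the stretch of the path in which the bonds change, the electronic energy at B3LYP-D3(BJ)/def2-SVP in the gas phase stands at 44.7 kcal/mol above the minimum at the reactant end of the path; C3-O2 is 1.49 Å long (bond order 0.85), C1-O2 is 2.22 Å long (0.04).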